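What the forecaster could see were the drawn structures, the list of changing bonds and the setting of the calculation; no energy, length or bond order was available to it. The reactants are `C=C` and `[H]/N=C(/C)O`, and the products are `[H]/N=C(/C)C=C` and `O`. With labels on the reacting atoms the step reads `C=[CH2:5].[H]/N=[C:2](/C)[OH:1]>>[H]/N=[C:2](/C)[CH:5]=C.[OH2:1]`. Between the two sides, C2-C5 forms and O1-H5 forms, while C5-H5 breaks and C2-O1 breaks. The four reacting atoms make a ring of four atoms at the transition state.

On the barrier, the forecaster reasoned that a cyclic arrangement of only four atoms would be costly. It reasoned that both breaking bonds would be strong ones, the bond from the vinylic carbon to hydrogen and the carbon-oxygen bond, the latter expected to be reinforced by donation from the oxygen lone pair into the carbon-nitrogen double bond. The forecaster thought that nothing in the medium would stabilise a separation of charge. Some relief was expected from attack of the alkene on C2, with the nitrogen expected to take up electron density. The forecaster concluded that the barrier should remain high all the same.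

On the position of the transition state, the forecaster argued that the bonds traded should be of roughly equal worth, so that the energy change should be small. From that it inferred a central transition state. For the geometry, the forecaster pictured the hydroxyl group as substantially departed, because the oxygen would have to swing toward H5. The hydrogen transfer was expected to be partial, with C5-H5 stretched but not broken.

Bond orders (Wiberg, IAO basis) and IAO charges are ours, at B3LYP-D3(BJ)/def2-SVP on the geometries of the RGD1 data set. The saddle point and the energies are that set's own: electronic energies at B3LYP-D3/TZVP in the gas phase, each side as the set optimised it, each molecule on its own. The set assigned the saddle point to this reaction with a trained classifier, and it reports no path followed from it at a DFT level.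

The geometry of the saddle point comes before the energies. The optimised structure has C5-H5 measuring 1.31 Å at the transition state. For this bond, the forecast of 1.30 Å for C5-H5 was 0.01 Å too short, which counts as a hit. The other breaking bond appears with C2-O1 measuring 1.91 Å. The forecast of 1.85 Å for C2-O1 was 0.06 Å too short, which counts as a hit. The two forming contacts complete the ring, with C2-C5 measuring 2.01 Å and O1-H5 measuring 1.29 Å.

The bond orders describe the same picture in another measure. On the breaking pair: the bond order of C5-H5 at the transition state, 0.46, and that of C2-O1, 0.42, are about the same. On the forming pair: the bond order of C2-C5 at the transition state, 0.40, and that of O1-H5, 0.35, are about the same. At the carbon that exchanges its partner, at the transition state, C2-C5 is less advanced than C2-O1. Over the whole ring, on average the four forming and breaking bonds stand at 48% of their change in bond order at the transition state. As to where that places the saddle point, the blind forecast that the transition state would be central holds: this is a central transition state.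

The energies remain. The calculation finds a reaction energy of 2.5 kcal/mol. For the way back there is a 77.3 kcal/mol reverse barrier above the separate products. In the forward direction the computed result is a 79.8 kcal/mol barrier above the separate reactants. Against this number, the blind forecast of 68.0 kcal/mol for the barrier was 11.8 kcal/mol too low.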